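`COC(OC)[C@@H:2]1[CH:6]=[CH:4][CH:5]=[CH:8]1`

Look at the bonds that have to change. H2-C2 breaks and H2-C8 forms, and that is all the making and breaking there is. Here is the whole step with its labels: `COC(OC)[C@@H:2]1[CH:6]=[CH:4][CH:5]=[CH:8]1>>COC(OC)[C:2]1=[CH:6][CH:4]=[CH:5][CH2:8]1`.

Now read the reactant, `COC(OC)[CH:2]1[CH:6]=[CH:4][CH:5]=[CH:8]1`. C2 is a ring carbon that carries H2 and, outside the ring, the carbon with the two methoxy groups. Its ring neighbours are C6 and C8. What lies beyond them? C6-C4 is drawn double, C4-C5 single, C5-C8 double. The ring as drawn has five carbon atoms.

Where does the hydrogen go? To C8, the ring atom right next to C2. Once H2 has left C2 and arrived at C8, the double bonds have to be redrawn. C2-C6 rises to a double bond and C6-C4 drops to a single bond. C4-C5 rises to a double bond and C5-C8 drops to a single bond. The product is `COC(OC)[C:2]1=[CH:6][CH:4]=[CH:5][CH2:8]1`, in which C2 holds a double bond and still bears the side chain, and C8 has become a methylene carbon.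

You now have the step. The saddle point and the minima on both sides were optimised at B3LYP-D3(BJ)/def2-SVP, and every other level is a single point on those structures. How high is the barrier, and how does its value depend on the level you ask? One convention comes ahead of any value: energies are given in electronic energy at B3LYP-D3(BJ)/def2-SVP in the gas phase, unless something else is named, and a barrier is counted from the reactant at its lowest located minimum.

Take the shifts, level by level. With the dispersion term left out, set against B3LYP-D3(BJ)/def2-SVP, B3LYP/def2-SVP//B3LYP-D3(BJ)/def2-SVP moves the barrier, counted from the reactant at its lowest located minimum, by 0.6 kcal/mol, which counts as about the same, both in electronic energy in the gas phase. With the other basis set, set against B3LYP-D3(BJ)/def2-SVP, B3LYP/6-31G(d)//B3LYP-D3(BJ)/def2-SVP raises the barrier, counted from the reactant at its lowest located minimum, by 1.9 kcal/mol, both in electronic energy in the gas phase (this shift includes the effect of dropping the dispersion correction). What about the next one on our list? Set against B3LYP-D3(BJ)/def2-SVP, M06-2X/6-31G(d)//B3LYP-D3(BJ)/def2-SVP moves the barrier, counted from the reactant at its lowest located minimum, by 0.7 kcal/mol, which counts as about the same, both in electronic energy in the gas phase. And for the remaining level, set against B3LYP-D3(BJ)/def2-SVP, ωB97X-D/6-311+G(d,p)//B3LYP-D3(BJ)/def2-SVP raises the barrier, counted from the reactant at its lowest located minimum, by 1.2 kcal/mol, both in electronic energy in the gas phase.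

Now the barriers themselves, in the same order. At the geometry's own level the hydrogen shift has a barrier of 24.5 kcal/mol in electronic energy above the reactant at its lowest located minimum at B3LYP-D3(BJ)/def2-SVP in the gas phase. The single point that comes next yields a barrier of 23.9 kcal/mol in electronic energy above the reactant at its lowest located minimum at B3LYP/def2-SVP//B3LYP-D3(BJ)/def2-SVP in the gas phase. The one after it returns a barrier of 26.4 kcal/mol in electronic energy above the reactant at its lowest located minimum at B3LYP/6-31G(d)//B3LYP-D3(BJ)/def2-SVP in the gas phase. Then you find a barrier of 25.2 kcal/mol in electronic energy above the reactant at its lowest located minimum at M06-2X/6-31G(d)//B3LYP-D3(BJ)/def2-SVP in the gas phase. The series closes with a barrier of 25.7 kcal/mol in electronic energy above the reactant at its lowest located minimum at ωB97X-D/6-311+G(d,p)//B3LYP-D3(BJ)/def2-SVP in the gas phase.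

And how do the two sides of the step compare in energy? The geometry's own level has a reaction energy in electronic energy between the separate, relaxed molecules of the two sides at B3LYP-D3(BJ)/def2-SVP in the gas phase that comes to -1.8 kcal/mol. Next you meet a reaction energy in electronic energy between the separate, relaxed molecules of the two sides at B3LYP/def2-SVP//B3LYP-D3(BJ)/def2-SVP in the gas phase that comes to -2.1 kcal/mol. The third entry is a reaction energy in electronic energy between the separate, relaxed molecules of the two sides at B3LYP/6-31G(d)//B3LYP-D3(BJ)/def2-SVP in the gas phase that comes to -2.3 kcal/mol. The fourth is a reaction energy in electronic energy between the separate, relaxed molecules of the two sides at M06-2X/6-31G(d)//B3LYP-D3(BJ)/def2-SVP in the gas phase that comes to -1.3 kcal/mol. The fifth is a reaction energy in electronic energy between the separate, relaxed molecules of the two sides at ωB97X-D/6-311+G(d,p)//B3LYP-D3(BJ)/def2-SVP in the gas phase that comes to -0.9 kcal/mol.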